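Student: How far along its path does the saddle point of this step lie, and does that go with the rest of its class?

Tutor: Let us begin with the groups on and next to the reacting atoms in `O=[C:5]=[CH:3]F.CC(C(C)C)=[C:2]=[O:8]>>C/C(C(C)C)=[C:2]1/[C@H:3](F)[C:5](=O)[O:8]1`. On the left stand two ketenes. In `O=[C:5]=[CH:3]F`, C3 carries a fluorine atom and a hydrogen, and a double bond joins it to C5. C5 has one other neighbour, a doubly bonded oxygen that carries no label because its bond to C5 stays as drawn. In `CC(=[C:2]=[O:8])C(C)C`, a double bond joins C2 to O8, and a second double bond joins C2 to a carbon that bears a methyl group and an isopropyl group. Those two groups stand one atom away from C2, whereas the fluorine atom stands directly on C3. O8 has C2 as its one neighbour. On the right stands `C/C(=C1\OC(=O)[C@H]1F)C(C)C`, and it holds a four-membered ring.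

As drawn, from left to right, this step is a [2+2] cycloaddition of two ketenes to a 4-alkylidene beta-lactone (the diketene type).

Now follow the labelled atoms from left to right. C3 of the fluorine-bearing ketene meets C2 of the other ketene, and C3-C2 forms as a new carbon-carbon bond. C5 of the fluorine-bearing ketene meets O8 of the other ketene, and C5-O8 forms as a new carbon-oxygen bond. In the same step, C3-C5 drops to a single bond and C2-O8 drops to a single bond. Each new bond therefore joins an atom of one ketene to an atom of the other.

Walk round the ring of the product and you pass C2, C3, C5 and O8, and then return to C2. C3 still carries its fluorine atom and its hydrogen, and it is a stereocentre as drawn. C5 still carries its doubly bonded oxygen and now also has a single bond to the ring oxygen, O8. C2 now has single bonds to C3 and O8, and it keeps its double bond to the carbon with the methyl and isopropyl groups, which now stands outside the ring.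

At B3LYP-D3(BJ)/def2-SVP in the gas phase: electronic energies, counted from the complex of the two partners; a bond's progress is the share made of its change in Wiberg bond order between the path's two ends. This step's barrier is 18.0 kcal/mol and its reaction energy -37.4 kcal/mol. At the saddle point C3-C2 measures 2.07 Å (bond order 0.34) and C5-O8 measures 2.14 Å (bond order 0.20). On the mean the two forming bonds have come 27% of their way at the saddle point; the 251 steps of its class computed alike show a median of 33%, eight of ten between 26% and 44%: this step lies at the lower edge of that span. Up to a reaction energy of -30.8 kcal/mol, their median, these steps make up the more downhill half, with saddle points at a median of 28%; the other half at 39%: in this class the bonds have come less far at the saddle points of the more downhill steps; this step is of the more downhill half. Three classes, computed alike and ordered by their median reaction energies, each with that median and, behind it, the median of how far the bonds have come at its saddle points: 196 steps of the kind a retro-Diels-Alder loss of dinitrogen from the bicyclic adduct of an azine and an alkene: -35.2 kcal/mol, 39%; this step's own class, 251 steps: -30.8 kcal/mol, 33%; 46 steps of the kind a 1,3-shift of a silyl group from nitrogen to oxygen: +9.2 kcal/mol, 51%. Over the steps of this step's class the bond in C3-C2's place is the further along at the saddle point in 97 of every 100, the one in C5-O8's place in 0; in 3 the two are level or no call can be made; for this step no call can be made.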